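On seeing the two structures, the first thought would be that one molecule offers a charged nitrogen flanked by carbon and oxygen, and the other offers a terminal triple bond. The reaction as drawn is `COC(=O)C[N+:1](=[CH2:4])[O-:5].N#Cc1cccc([C:2]#[CH:7])c1>>COC(=O)C[N:1]1[CH2:4][C:2](c2cccc(C#N)c2)=[CH:7][O:5]1`. As drawn, from left to right, this step is a 1,3-dipolar cycloaddition of a nitrone to an alkyne. Partner A is `[CH2:4]=[N+:1]([O-:5])CC(=O)OC`, which bears N1, C4 and O5, and partner B is `[CH:7]#[C:2]c1cccc(C#N)c1`, which bears C2 and C7.

In partner A, N1 bears the positive formal charge; it is double-bonded to the methylene end C4 and single-bonded to O5, which bears the negative formal charge. A methylene group joins N1 to the ester group. In partner B, the triple bond C2-C7 ends at the terminal carbon C7, while C2 is attached to a benzene ring that has the cyano group in the meta position. The two bonds that form are C4-C2 and O5-C7. C4-N1 drops to a single bond, and C2-C7 drops to a double bond. The product ring runs from N1 through C4, C2, C7 and O5 back to N1.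

The forecaster reasoned that the ester group would not be conjugated with the dipole and would leave its frontier orbitals almost unchanged. The unsubstituted carbon C4 should keep the dipole small. The cyano group should lower the alkyne orbitals somewhat by induction. That should make the alkyne a little more reactive toward the highest occupied orbital of the nitrone. Its meta position would give no direct conjugative pull. The forecaster argued that bending the linear triple bond would be costly. From these points the forecaster concluded on one figure for the barrier above the complex of the two partners. The forecaster judged that the softer nitrone carbon would make C4-C2 the more advanced of the two forming bonds. O5-C7 was expected to lag behind it, with a distance of its own to match. Both forming bonds should still stand well short of their final lengths. The alkyne should be only partly bent, and the transition state should therefore come early.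

What follows is electronic energy at ωB97M-V/def2-TZVP on geometries from B3LYP-D3(BJ)/def2-SVP in the gas phase, with each barrier counted from the complex of the two partners, wherever nothing else is named. A first look at the climb gives a barrier that comes to 14.7 kcal/mol in electronic energy above the complex of the two partners at B3LYP-D3(BJ)/def2-SVP in the gas phase. Next to it stands a barrier that comes to 4.0 kcal/mol in electronic energy above the separated molecules at B3LYP-D3(BJ)/def2-SVP in the gas phase. The depth of the complex is no sharp number here: in a double-zeta basis close partners borrow each other's basis functions, and that lowers both the complex and the transition state by a few kcal/mol against the separated molecules. Going from the gas phase to the SMD (solvation model based on density) continuum model of toluene at B3LYP-D3(BJ)/def2-SVP, in electronic energy, raises the barrier, counted from the separated molecules, by 2.5 kcal/mol. Going from the gas phase to the SMD (solvation model based on density) continuum model of acetonitrile at B3LYP-D3(BJ)/def2-SVP, in electronic energy, raises the barrier, counted from the separated molecules, by 4.4 kcal/mol. Another functional gives a barrier that comes to 15.4 kcal/mol in electronic energy above the complex of the two partners at M06-2X/6-31G(d)//B3LYP-D3(BJ)/def2-SVP in the gas phase. A third gives a barrier that comes to 14.8 kcal/mol in electronic energy above the complex of the two partners at PBE0-D3(BJ)/def2-TZVP//B3LYP-D3(BJ)/def2-SVP in the gas phase. A fourth gives a barrier that comes to 19.4 kcal/mol in electronic energy above the complex of the two partners at ωB97X-D/def2-TZVP//B3LYP-D3(BJ)/def2-SVP in the gas phase. Finally the climb comes out as a barrier that comes to 17.3 kcal/mol in electronic energy above the complex of the two partners at ωB97M-V/def2-TZVP//B3LYP-D3(BJ)/def2-SVP in the gas phase. The blind forecast of 19.0 kcal/mol for the barrier in electronic energy above the complex of the two partners at ωB97M-V/def2-TZVP//B3LYP-D3(BJ)/def2-SVP in the gas phase proved 1.7 kcal/mol too high, which counts as a hit.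

Beyond the saddle point lies the product, with a reaction energy that comes to -46.8 kcal/mol in electronic energy between the minima at the two ends of the path at ωB97M-V/def2-TZVP//B3LYP-D3(BJ)/def2-SVP in the gas phase. Among the frontier orbitals of the two partners, the gap from the HOMO of partner B to the LUMO of partner A at B3LYP-D3(BJ)/def2-SVP, 6.2 eV, is larger than the gap from the HOMO of partner A to the LUMO of partner B at B3LYP-D3(BJ)/def2-SVP, 4.4 eV. Reaching the saddle point costs each partner a share of deformation, and here the electronic distortion energy of partner B at B3LYP-D3(BJ)/def2-SVP in the gas phase, 10.5 kcal/mol, is smaller than that of partner A, 12.7 kcal/mol. Against this stands an electronic interaction energy of -19.1 kcal/mol between the two distorted partners at the transition state at B3LYP-D3(BJ)/def2-SVP in the gas phase.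

The geometry comes next, beginning with the carbon-carbon bond. The path closes with a C4-C2 distance of 1.52 Å at the product end of the path, and the saddle point has a C4-C2 distance of 2.28 Å at the transition state. The forecast of 2.20 Å for C4-C2 proved 0.08 Å too short, which counts as a hit. On the oxygen side, the optimised structures have an O5-C7 distance of 1.36 Å at the product end of the path, and the saddle point has an O5-C7 distance of 2.03 Å at the transition state. The forecast of 2.40 Å for O5-C7 proved 0.37 Å too long.

Electron counts give a second view of the same structure, and charges are IAO charges and bond orders are Wiberg bond orders in the IAO basis, at B3LYP-D3(BJ)/def2-SVP. The two new bonds stand at a bond order of 0.29 for C4-C2 at the transition state and a bond order of 0.35 for O5-C7. The three bonds losing order show a bond order of 1.42 for C4-N1, a bond order of 2.44 for C2-C7 and a bond order of 1.22 for N1-O5. At the oxygen end of the dipole, the calculation has -0.50 e on O5 at the reactant end of the path and -0.41 e on O5 at the transition state. Its partner atom on the alkyne carries -0.21 e on C7 at the reactant end of the path and -0.13 e on C7 at the transition state. Along the path the bonds change in one stage, and along the path C4-C2 and O5-C7 change together. C4-C2 stands at 30% of its change in bond order at the transition state, and O5-C7 stands at 31% of its change in bond order. The forecast that C4-C2 would be more advanced than O5-C7 does not hold. On average the two forming bonds stand at 31% of their change in bond order. On the position of the saddle point along the path, the blind forecast that the transition state would be early holds: this is an early transition state.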